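On the board we have `CS(=O)(=O)[C:9]([CH:8]=[CH2:7])=[CH2:3].COC(=O)C[CH:2]=[O:5]>>COC(=O)C[C@@H:2]1[CH2:7][CH:8]=[C:9](S(C)(=O)=O)[CH2:3][O:5]1`. On the left-hand molecule the sulfonyl group sits on C9, next to the methylene end C3, while C8 carries a hydrogen and leads on to the other methylene end, C7. On the right-hand molecule the aldehyde carbon C2 holds O5 and a methylene that carries the ester group.

The step drawn here, read from left to right, is a hetero-Diels-Alder reaction of a diene with a heterodienophile.

Reading the drawing, we see C7-C2 and C3-O5 as new bonds, closing a ring of six atoms that contains O5. C2-O5 drops to a single bond, C7-C8 and C9-C3 each drop to a single bond, and C8-C9 rises to a double bond. The transition state on this path is endo, and the reacting atoms form a ring of six atoms there.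

What might we say from the structures alone? The forecaster reasoned that the sulfonyl group would make the diene a poor electron donor. It reasoned that both partners would be electron-poor and that the orbital match would be mediocre. The forecaster guessed its barrier from that mediocre match. For the energy of the whole step, the forecaster reasoned that one carbon-carbon pi bond and one carbon-oxygen pi bond would be traded for two new sigma bonds. It judged that trade to be favorable. It thought an all-carbon version would gain more because the carbon-oxygen double bond lost would be strong. It also expected the lost conjugation between the sulfonyl-bearing alkene and the second double bond to moderate the energy.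

Now we fix our terms. The setting, unless another is named: electronic energy, ωB97M-V/def2-TZVP//B3LYP-D3(BJ)/def2-SVP, the gas phase, with a barrier measured from the separated molecules.

Let us take the climb to the saddle point. The calculation gives a 19.1 kcal/mol barrier at ωB97M-V/def2-TZVP//B3LYP-D3(BJ)/def2-SVP in the gas phase, in electronic energy, above the separated molecules. The blind forecast of 26.0 kcal/mol for the barrier in electronic energy above the separated molecules at ωB97M-V/def2-TZVP//B3LYP-D3(BJ)/def2-SVP in the gas phase was 6.9 kcal/mol too high.

Now we keep the geometries and change the level. The barrier in electronic energy above the separated molecules in the gas phase, always with the saddle point and the minima on both sides as optimised at B3LYP-D3(BJ)/def2-SVP, comes to 12.4 kcal/mol at B3LYP-D3(BJ)/def2-SVP, 15.2 kcal/mol at M06-2X/6-31G(d), 10.1 kcal/mol at PBE0-D3(BJ)/def2-SVP, 14.6 kcal/mol at PBE0-D3(BJ)/def2-TZVP and 19.1 kcal/mol at ωB97M-V/def2-TZVP. We can hold each of these against the level that made the geometries. To start, from B3LYP-D3(BJ)/def2-SVP to M06-2X/6-31G(d)//B3LYP-D3(BJ)/def2-SVP the barrier, counted from the separated molecules, rises by 2.8 kcal/mol; both barriers are in electronic energy in the gas phase. Next, from B3LYP-D3(BJ)/def2-SVP to PBE0-D3(BJ)/def2-SVP//B3LYP-D3(BJ)/def2-SVP the barrier, counted from the separated molecules, falls by 2.3 kcal/mol; both barriers are in electronic energy in the gas phase. And then, from B3LYP-D3(BJ)/def2-SVP to PBE0-D3(BJ)/def2-TZVP//B3LYP-D3(BJ)/def2-SVP the barrier, counted from the separated molecules, rises by 2.2 kcal/mol; both barriers are in electronic energy in the gas phase.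

Where does the step lead? The path ends with a -23.1 kcal/mol reaction energy at ωB97M-V/def2-TZVP//B3LYP-D3(BJ)/def2-SVP in the gas phase, in electronic energy, between the minima at the two ends of the path. We also have a -18.1 kcal/mol reaction energy at B3LYP-D3(BJ)/def2-SVP in the gas phase, in electronic energy, between the minima at the two ends of the path. The computed step closes with a -31.9 kcal/mol reaction energy at ωB97M-V/def2-TZVP//B3LYP-D3(BJ)/def2-SVP in the gas phase, in electronic energy, between the separate, relaxed molecules of the two sides. The blind forecast of -20.0 kcal/mol for the reaction energy in electronic energy between the separate, relaxed molecules of the two sides at ωB97M-V/def2-TZVP//B3LYP-D3(BJ)/def2-SVP in the gas phase was 11.9 kcal/mol too high.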